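`[H]/N=[N:8]/[CH:5]=[CH2:7].C=C[C:4](=O)[NH2:6]`

Notes to self on this step, beginning with the bookkeeping of bonds. New bonds: N6-H7 forms and C4-N8 forms. Old bonds: C7-H7 breaks, C5-N8 breaks and C4-N6 breaks. The whole labelled reaction is `[H]/N=[N:8]/[CH:5]=[CH2:7].C=C[C:4](=O)[NH2:6]>>[CH:7]#[CH:5].[H]/N=[N:8]\[C:4](=O)C=C.[NH3:6]`.

Reading the structures: `[H]/N=[N:8]/[CH:5]=[CH2:7]` carries N8 on the vinyl carbon C5, and C7 next to it holds H7. The amide `C=C[C:4](=O)[NH2:6]` has the carbonyl carbon C4 bonded to the amino nitrogen N6. In the products N8 sits on C4, which gives the acyl diazene `[H]/N=N\C(=O)C=C`. N6 leaves with H7 as ammonia, `N`. The two vinyl carbons are left as `[CH:7]#[CH:5]`, and C5-C7, drawn double at the start, is drawn triple at the end. So two molecules go in and three come out.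

At the saddle point the reacting atoms form a ring of six atoms: C4, N6, H7, C7, C5 and N8. The saddle point and the minima on both sides were optimised at B3LYP-D3(BJ)/def2-SVP in the gas phase; each other level is a single point on those geometries.

Questions to keep open while reading on. How high is the barrier for exchanging this many bonds in the same step? By how much does the number differ when the level is changed?

Convention for the energies: barriers are counted from the separated molecules; unless something else is named they are given in electronic energy, in the gas phase, at B3LYP-D3(BJ)/def2-SVP.

Shifts come ahead of the absolute values. Leaving out the D3(BJ) term while keeping the basis set is the nearest change: in electronic energy in the gas phase, the change from B3LYP-D3(BJ)/def2-SVP to B3LYP/def2-SVP//B3LYP-D3(BJ)/def2-SVP raises the barrier, counted from the separated molecules, by 6.5 kcal/mol. Next the level that differs in both name parts: in electronic energy in the gas phase, the change from B3LYP-D3(BJ)/def2-SVP to M06-2X/def2-TZVP//B3LYP-D3(BJ)/def2-SVP raises the barrier, counted from the separated molecules, by 3.5 kcal/mol.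

Now the barriers themselves, one level at a time. For the geometry's own level the calculation gives a barrier of 76.9 kcal/mol in electronic energy above the separated molecules at B3LYP-D3(BJ)/def2-SVP in the gas phase. The single point of the nearest change yields a barrier of 83.4 kcal/mol in electronic energy above the separated molecules at B3LYP/def2-SVP//B3LYP-D3(BJ)/def2-SVP in the gas phase. The remaining single point comes out as a barrier of 80.4 kcal/mol in electronic energy above the separated molecules at M06-2X/def2-TZVP//B3LYP-D3(BJ)/def2-SVP in the gas phase.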